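Two bonds to make in `CC(=O)[C:3]#[N+:9][O-:7].OC[C:6]#[CH:5]>>CC(=O)[c:3]1[n:9][o:7][c:6](CO)[cH:5]1`, and none breaks outright as drawn: C3-C5 forms between the carbon of the dipole and the terminal alkyne carbon, and O7-C6 forms between the oxygen end of the dipole and the inner alkyne carbon. The left molecule is a nitrile oxide: C3 carries a triple bond to N9, N9 carries the formal plus charge, and O7 on N9 carries the formal minus charge. An acetyl group sits directly on C3, its carbonyl carbon bonded to the reacting carbon. The right molecule is propargyl alcohol, a small terminal alkyne: C5 bears a hydrogen, and C6 bears a hydroxymethyl group, which puts the hydroxyl one carbon away from the triple bond. The multiple bonds are what give way: C3-N9 drops to a double bond, and C5-C6 drops to a double bond. New in the product is a neutral five-membered ring of C3, N9, O7, C6 and C5, with the acetyl group on C3, the hydroxymethyl group on C6 and hydrogen on C5.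

We have computed 42 reactions of this reaction's class ourselves and counted them into a card (the numbers of one class's reactions, counted together); as drawn, each of them is a 1,3-dipolar cycloaddition of a nitrile oxide to an alkyne; these reactions all pair a nitrile oxide with a terminal alkyne; of each the card counts the path that bonds the substituted carbon of the alkyne to the oxygen end of the dipole. Energies are electronic energies at ωB97M-V/def2-TZVP//B3LYP-D3(BJ)/def2-SVP in the gas phase; a barrier counts from the separated molecules. Eight of ten barriers of the card lie between 8.6 kcal/mol and 14.7 kcal/mol; the median is 11.2 kcal/mol. The card's test on itself: each member is left out in turn and given the median of the others; the mean absolute error is 2.3 kcal/mol, and 50% of the estimates lie within two kcal/mol. Estimated from the other members alone, this reaction's barrier is 11.3 kcal/mol. The barrier that the calculation finds for this reaction is 7.6 kcal/mol. That lies under the lower end of the span of the card's middle eight tenths. The estimate stands 3.7 kcal/mol too high, which is larger than the 2.3 kcal/mol that the card errs by on the mean. At the saddle point, for C3-C5 the card's middle eight tenths run from 2.10 Å to 2.21 Å, the card's estimate is 2.16 Å, the calculated length 2.08 Å; for O7-C6 the card's middle eight tenths run from 2.39 Å to 3.02 Å, the card's estimate is 2.68 Å, the calculated length 2.94 Å.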